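`CC(C)O[C:5](=[O:7])[CH2:8][SiH:9](C)C>>CC(C)O[C:5]([O:7][SiH:9](C)C)=[CH2:8]`

`C[SiH:9](C)[CH2:8][C:5](c1cc(F)cc(F)c1)=[O:7]>>C[SiH:9](C)[O:7][C:5](c1cc(F)cc(F)c1)=[CH2:8]`

Each of the two reactions drawn here, read from left to right, is a 1,3-shift of a silyl group from carbon to oxygen.

Both reactions keep the same working parts. A dimethylsilyl group, a silicon carrying two methyl groups and one hydrogen, sits on the methylene carbon C8; C8 is bonded to the carbonyl carbon C5, and C5 carries the carbonyl oxygen O7. In the isopropoxy member the reactant is an ester, the isopropyl ester of a silyl-substituted acetic acid. In the 3,5-difluorophenyl member it is an aryl ketone. The bond changes are shared by both members: Si9-O7 forms and Si9-C8 breaks, so the silicon passes from carbon to oxygen. C8-C5 rises to a double bond and C5-O7 drops to a single bond. The two methyl groups and the hydrogen stay on Si9. The one group changed is the group on C5, and C5 is itself a reacting atom, with its bonds to C8 and O7 both changing. In the isopropoxy member that group is an isopropoxy group, joined to C5 through its oxygen. In the 3,5-difluorophenyl member it is a benzene ring joined to C5 through a ring carbon, with fluorines on the two positions meta to that carbon. The isopropoxy member ends as a silyl ketene acetal, the 3,5-difluorophenyl member as a silyl enol ether, each with C8 as a terminal methylene.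

Electronic energy and the level B3LYP-D3(BJ)/def2-SVP apply to every barrier here; a gap is called only where it is larger than 1.0 kcal/mol; one set of geometries, from the gas phase, serves both media; either member's barrier starts from the reactant at its lowest located minimum. The isopropoxy member's barrier stands at 37.8 kcal/mol and the 3,5-difluorophenyl member's at 33.1 kcal/mol in the gas phase: the two lie 4.7 kcal/mol apart, and the 3,5-difluorophenyl member has the lower barrier. In a conductor-like polarizable continuum model of acetonitrile one finds a barrier of 38.9 kcal/mol for the isopropoxy member and of 34.3 kcal/mol for the 3,5-difluorophenyl member; between the two lies a gap of 4.6 kcal/mol, the 3,5-difluorophenyl member being the lower. From the gas phase to the conductor-like model of acetonitrile the isopropoxy member's barrier moves by +1.1 kcal/mol and the 3,5-difluorophenyl member's by +1.2 kcal/mol; the gap, the 3,5-difluorophenyl member's barrier less the isopropoxy member's, goes from -4.7 kcal/mol to -4.6 kcal/mol: a move of 0.1 kcal/mol. Taking the counted pairs of the class together, 150 pairs of 150 reactions, the same change of medium moves a barrier by 0.7 kcal/mol in the median and a pair's gap by 0.5 kcal/mol, sizes without sign; eight of ten gaps move by 1.0 kcal/mol or less; 98 of the pairs have a gap that is called in the gas phase: in the conductor-like model of acetonitrile the order is kept in 89 of these, turned round in none and too close to call in 9; the class's count takes in this pair too. When a further pair of the class is taken up, take the gap in the gas phase as the estimate of the gap in the conductor-like model of acetonitrile, usually to within 1.0 kcal/mol; against a gap's 0.5 kcal/mol, a barrier's own median move is 0.7 kcal/mol: more, but not twice as much; these numbers leave aside how near the continuum model comes to the truth. This pair's own move of the gap, 0.1 kcal/mol, lies within the 1.0 kcal/mol that covers eight cases of ten; and the order stands: the lower barrier is the 3,5-difluorophenyl member's in the gas phase and in the conductor-like model of acetonitrile.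

How often such an estimate holds was counted on some computed cases of the class; for further cases it may hold less often.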